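Begin with the ring of five atoms in which the bonds change. Three of its atoms come from `N#Cc1ccc([N:7]=[N+:5]=[N-:8])cc1`: N7, which carries the aryl ring with its cyano group, N5 in the middle of the chain, and N8 at its free end. The other two come from `C[CH:1]=[CH2:2]`: C1, which carries the methyl group, and C2, the methylene end. Do you see the fork? The chain has two ends and the alkene has two carbons, so two pairings exist.

Pair them one way and you get `N#Cc1ccc([N:7]=[N+:5]=[N-:8])cc1.C[CH:1]=[CH2:2]>>C[C@H:1]1[N:7](c2ccc(C#N)cc2)[N:5]=[N:8][CH2:2]1`. This is the path named substituted carbon at substituted nitrogen: N7-C1 and N8-C2 are the new bonds, and the carbon with the methyl group ends up on the nitrogen that carries the aryl ring. Pair them the other way and you get `N#Cc1ccc([N:7]=[N+:5]=[N-:8])cc1.C[CH:1]=[CH2:2]>>C[C@H:1]1[N:8]=[N:5][N:7](c2ccc(C#N)cc2)[CH2:2]1`. This is the path named substituted carbon at terminal nitrogen: N7-C2 and N8-C1 are the new bonds, and the carbon with the methyl group ends up on N8. Hold the two drawings side by side. The five atoms are the same, and only the partners differ. On both paths C1-C2 drops to a single bond and N7-N5 drops to a single bond. Each product holds a ring of five atoms, three nitrogens and two carbons, with N5 between the other two nitrogens.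

Two questions stand open. Which path has the lower barrier? And do the transition states differ in how the two new bonds have formed?

Take the substituted carbon at substituted nitrogen path to its transition state. How long are the two new bonds there? N7-C1 at the transition state of the substituted carbon at substituted nitrogen path, 2.23 Å, is longer than N8-C2, 2.09 Å. How far have they come in bond order? You need a measure for that, and here the bond orders are of Wiberg's kind, in the IAO basis, at B3LYP-D3(BJ)/def2-SVP. On average the two forming bonds stand at 34% of their change in bond order at the transition state of the substituted carbon at substituted nitrogen path.

Now walk the substituted carbon at terminal nitrogen path to its transition state and ask the same two things. N8-C1 at the transition state of the substituted carbon at terminal nitrogen path, 2.12 Å, is shorter than N7-C2, 2.19 Å. In bond order, on average the two forming bonds stand at 34% of their change in bond order at the transition state of the substituted carbon at terminal nitrogen path.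

Both paths start from the same two molecules. What does each barrier come to? Energies enter here, and unless something else is named, an energy here is an electronic energy at ωB97M-V/def2-TZVP on geometries from B3LYP-D3(BJ)/def2-SVP in the gas phase and a barrier is counted from the separated molecules. Set the two paths side by side: from the substituted carbon at substituted nitrogen path to the substituted carbon at terminal nitrogen path the barrier in electronic energy above the separated molecules at ωB97M-V/def2-TZVP//B3LYP-D3(BJ)/def2-SVP in the gas phase goes up by 1.2 kcal/mol, from 18.4 kcal/mol to 19.6 kcal/mol. On these numbers, the substituted carbon at substituted nitrogen path is favoured over the substituted carbon at terminal nitrogen path, of the paths computed.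

What sets the two transition states apart? Start with their place on the path: the transition state is early in both paths. Do the forming bonds stand at different shares of their change? The mean share of their change in bond order that the two forming bonds have made at the transition state of the substituted carbon at substituted nitrogen path, 34%, and that at the transition state of the substituted carbon at terminal nitrogen path, 34%, are about the same. How evenly are the two bonds formed? The synchronicity at the transition state of the substituted carbon at terminal nitrogen path, 0.92, is larger than that at the transition state of the substituted carbon at substituted nitrogen path, 0.86. And what about the two products? The reaction energy in electronic energy between the separate, relaxed molecules of the two sides at ωB97M-V/def2-TZVP//B3LYP-D3(BJ)/def2-SVP in the gas phase on the substituted carbon at substituted nitrogen path, -32.2 kcal/mol, and that on the substituted carbon at terminal nitrogen path, -32.8 kcal/mol, are about the same.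

How far does the gap hang on the method? The geometry calculation gives its own pair of barriers, and the barrier in electronic energy above the separated molecules at B3LYP-D3(BJ)/def2-SVP in the gas phase on the substituted carbon at substituted nitrogen path, 11.9 kcal/mol, is lower than that on the substituted carbon at terminal nitrogen path, 13.1 kcal/mol.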